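The diene `CS/[CH:8]=[CH:6]/[CH:9]=[CH2:2]` carries a methylthio group on its terminal carbon C8, and its other terminal carbon, C2, is a bare methylene end. The two inner carbons, C6 and C9, bear hydrogen alone. The alkene `N#C[C:5](C#N)=[CH2:7]` has both of its cyano groups on one carbon, C5, and its other carbon, C7, is again a bare methylene end. Neither molecule is symmetrical at its reacting ends, and a cycloaddition between them can join those ends in two ways.

In the ortho path, drawn as `CS/[CH:8]=[CH:6]/[CH:9]=[CH2:2].N#C[C:5](C#N)=[CH2:7]>>CS[C@H:8]1[CH:6]=[CH:9][CH2:2][CH2:7][C:5]1(C#N)C#N`, C2-C7 and C8-C5 form. The carbon bearing sulfur is then bonded directly to the carbon bearing the two cyano groups in the product `CS[C@H]1C=CCCC1(C#N)C#N`. In the meta path, drawn as `CS/[CH:8]=[CH:6]/[CH:9]=[CH2:2].N#C[C:5](C#N)=[CH2:7]>>CS[C@H:8]1[CH:6]=[CH:9][CH2:2][C:5](C#N)(C#N)[CH2:7]1`, C2-C5 and C8-C7 form. The methylene carbon C7 then stands between those two carbons in the product `CS[C@H:8]1[CH:6]=[CH:9][CH2:2][C:5](C#N)(C#N)[CH2:7]1`. Both products contain a six-membered carbon ring. On both paths C2-C9, C6-C8 and C5-C7 drop to single bonds, and C9-C6 rises to a double bond. The two paths differ in which alkene carbon meets which end of the diene.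

The forecaster reasoned that the sulfur lone pair would push electron density along the diene and make C2 the most nucleophilic site. It reasoned that the two cyano groups would make the bare methylene C7 the most electrophilic site. The forecaster reasoned that the ortho path would pair the best donor end with the best acceptor end. Each new bond of the meta path would join a strong site to a weak one and should give poorer charge-transfer stabilization. The forecaster expected that the ortho path would have the lower barrier, and it guessed a value for the gap between the two barriers.

What follows is electronic energy at ωB97M-V/def2-TZVP on geometries from B3LYP-D3(BJ)/def2-SVP in the gas phase, with each barrier counted from the separated molecules, wherever nothing else is named. On the barriers themselves, the blind forecast that the ortho path would have the lower barrier holds: the barrier in electronic energy above the separated molecules at ωB97M-V/def2-TZVP//B3LYP-D3(BJ)/def2-SVP in the gas phase on the meta path, 14.6 kcal/mol, is higher than that on the ortho path, 6.0 kcal/mol. The blind forecast of 3.0 kcal/mol for the gap by which the ortho path would lie below the other, both barriers taken in electronic energy above the separated molecules at ωB97M-V/def2-TZVP//B3LYP-D3(BJ)/def2-SVP in the gas phase, came out 5.6 kcal/mol too small.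

The geometries of the two saddle points come next. At the saddle point of each path the reacting atoms form a ring of six atoms. The charges are IAO charges and the bond orders are of Wiberg's kind, in the IAO basis, at B3LYP-D3(BJ)/def2-SVP. The ortho path shows 2.04 Å for C2-C7 and 2.87 Å for C8-C5 at the ortho transition state. C2-C7 is further along than C8-C5 at the ortho transition state. The meta path shows 2.40 Å for C2-C5 and 2.06 Å for C8-C7 at the meta transition state, and at the meta transition state, C2-C5 is less advanced than C8-C7. The transition state is early in both paths.

Between the two paths, the barrier in electronic energy above the separated molecules at ωB97M-V/def2-TZVP//B3LYP-D3(BJ)/def2-SVP in the gas phase of the meta path lies 8.6 kcal/mol above that of the ortho path. The ortho path is favoured over the meta path, of the paths computed. For the products, the reaction energy in electronic energy between the separate, relaxed molecules of the two sides at ωB97M-V/def2-TZVP//B3LYP-D3(BJ)/def2-SVP in the gas phase on the ortho path, -46.1 kcal/mol, and that on the meta path, -45.8 kcal/mol, are about the same. Beside these values, the barrier in electronic energy above the separated molecules at B3LYP-D3(BJ)/def2-SVP in the gas phase on the meta path, 8.6 kcal/mol, is higher than that on the ortho path, -2.5 kcal/mol.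

The two saddle points can also be compared atom by atom. On the sulfur-bearing carbon, the charge on C8 at the ortho transition state, -0.21 e, and that at the meta transition state, -0.21 e, are about the same. The alkene carbons of the ortho path show a charge of -0.20 e on C7 at the ortho transition state and a charge of -0.15 e on C5. Those of the meta path show a charge of -0.23 e on C7 at the meta transition state and a charge of -0.10 e on C5. At the methylene end of the diene, the charge on C2 at the ortho transition state, -0.27 e, is more negative than that at the meta transition state, -0.23 e. Does the charge on C2 go along with the barrier here? In this pair the lower barrier in electronic energy above the separated molecules at ωB97M-V/def2-TZVP//B3LYP-D3(BJ)/def2-SVP in the gas phase goes with the more negative charge on C2 at the transition state.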